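Student: How would I estimate what it costs this molecule to lose dihydrogen?

Here is the problem as it is set. Take the reaction `C=[CH:5]/[N:8]=[C:1](/N)[OH:6]>>C=[C:5]=[N:8][C:1](N)=[O:6].[H][H]`. Find the barrier of this step and its reaction energy, in the following convention. The RGD1 data set gives the saddle point and the energies: electronic energies at B3LYP-D3/TZVP in the gas phase, each side as the set optimised it, each molecule on its own. Ours, on the set's geometries, are the bond orders (Wiberg, IAO basis) and the IAO charges, at B3LYP-D3(BJ)/def2-SVP. The set assigned the saddle point to this reaction with a trained classifier, and it reports no path followed from it at a DFT level.

We begin by reading the structures. In the reactant H5 sits on C5 and H6 sits on O6, and N8 and C1 stand between these two heavy atoms. C5-H5 breaks, O6-H6 breaks, and H6-H5 forms. The reacting atoms C5, N8, C1, O6, H6 and H5 form a ring of six atoms at the transition state. In the drawn product C5-N8 rises to a double bond, C1-N8 drops to a single bond, and C1-O6 rises to a double bond.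

How high should the barrier be? The forecaster reasoned that H6 is protic and H5 comparatively hydridic, so that the two would approach with complementary character. It reasoned that the amino group on C1 would help release H5 and would stabilise the developing carbonyl group. The forecaster argued that breaking two strong bonds to hydrogen while creating a cumulated product should cost much energy all the same. The new bond between the hydrogens was expected to be somewhat stretched compared with dihydrogen. The forecaster thought that O6-H6 would be stretched moderately.

Now the numbers. For this step the calculation finds a 48.0 kcal/mol barrier above the reactant. The blind forecast of 55.0 kcal/mol for the barrier was 7.0 kcal/mol too high. The balance between the two sides is a reaction energy that comes to 22.4 kcal/mol. For the way back there is a 25.6 kcal/mol reverse barrier above the separate products.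

What does the ring look like at the saddle point? The optimised structure has H6-H5 at 0.86 Å and C5-H5 at 1.61 Å and O6-H6 at 1.48 Å at the transition state. On the new bond, the forecast of 0.95 Å for H6-H5 was 0.09 Å too long, which counts as a hit. As for the bond from oxygen to hydrogen: the forecast of 1.28 Å for O6-H6 was 0.20 Å too short. On the two breaking bonds, O6-H6 and C5-H5 are about equally far along at the transition state.

The answer: a barrier of 48.0 kcal/mol above the reactant at B3LYP-D3/TZVP; a reaction energy of 22.4 kcal/mol at B3LYP-D3/TZVP.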